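`C[C@@H]1[C@@H]2C[C@@H]2[CH2:3][O:4]1`

Student: In this bicyclic ether, how does one carbon give up two hydrogens as a hydrogen molecule, and what does it cost?

Let us begin with the bonds. C3-H3a breaks, C3-H3b breaks, and H3a-H3b forms. These are the three changes that the drawn structures demand, and all three involve the same small set of atoms: one carbon and its two hydrogens.

The reactant is `C[C@@H]1[C@@H]2C[C@@H]2[CH2:3][O:4]1`. It holds a five-membered ring with one oxygen, O4, fused to a cyclopropane, and a methyl group stands on the ring carbon on the other side of O4. C3 is the methylene carbon next to O4, and it carries H3b and H3a. The products are `C[C@@H]1[C@@H]2C[C@@H]2[C-:3]=[O+:4]1` and `[H][H]`. In the ring product C3 has no hydrogen left; it is drawn with a negative formal charge, O4 with a positive one, and O4-C3 rises to a double bond. The methyl group and the cyclopropane are drawn the same on both sides of the arrow. At the transition state the reacting atoms C3, H3b and H3a form a ring of three atoms.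

That leaves several questions open. How high is the barrier? Where on the path does the transition state lie? How do the two hydrogens stand relative to C3 and to each other on the way up, and on the way down?

Two conventions are needed for what comes next. For the energies, the level is B3LYP-D3(BJ)/def2-SVP in the gas phase and the energies are given in electronic energy, unless something else is named; a barrier is counted from the minimum at the reactant end of the path. For the bonding, the bond orders are of Wiberg's kind, in the IAO basis and the charges are IAO charges.

Now walk along the path from the reactant end. On the climb, look at the distance of each hydrogen from C3 and at the gap between the two hydrogens: the calculation gives that at 22% of the stretch of the path in which the bonds change the electronic energy at B3LYP-D3(BJ)/def2-SVP in the gas phase is 75.7 kcal/mol above the minimum at the reactant end of the path, with H3a-H3b at 1.25 Å (bond order 0.10), C3-H3a at 1.69 Å (0.69), C3-H3b at 1.12 Å (0.83).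

Where is the top? According to the calculation, the transition state lies at 42% of the stretch of the path in which the bonds change. Has the new bond between the hydrogens come as far there as the loss of H3b from the carbon? The calculation finds that at the transition state, C3-H3b and H3a-H3b are about equally far along.

How high is that top? The calculation gives an 84.1 kcal/mol barrier in electronic energy above the minimum at the reactant end of the path at B3LYP-D3(BJ)/def2-SVP in the gas phase. With the second method on the same geometry it gives an 88.4 kcal/mol barrier in electronic energy above the minimum at the reactant end of the path at ωB97M-V/def2-TZVP//B3LYP-D3(BJ)/def2-SVP in the gas phase.

Beyond the top, look at the same three distances again, and ask what still links the hydrogen pair to C3: the calculation gives that at 77% of the stretch of the path in which the bonds change the electronic energy at B3LYP-D3(BJ)/def2-SVP in the gas phase is 77.1 kcal/mol above the minimum at the reactant end of the path, with H3a-H3b at 0.81 Å (bond order 0.82), C3-H3a at 2.35 Å (0.13), C3-H3b at 1.72 Å (0.16).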